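The step is best read from its labelled structures: `[CH:3]#[N+:7][NH-:5].N#CC[C:6]1=[CH:4]CCCC1>>N#CC[C@@:6]12CCCC[C@@H:4]1[NH:5][N:7]=[CH:3]2`. On the left stands a chain of three heavy atoms, C3, N7 and N5. C3 carries one hydrogen and is drawn with a triple bond to N7, which bears the formal positive charge. N5 carries one hydrogen and the formal negative charge. The other molecule is a six-membered ring of carbon atoms with a double bond between C6 and C4. C4 carries one hydrogen, and C6 carries a cyanomethyl group, whose cyano end stands apart from the labelled atoms.

The step drawn here, read from left to right, is a 1,3-dipolar cycloaddition of a nitrile imine to an alkene.

Two bonds form, C3-C6 and N5-C4. C6-C4 drops to a single bond, and C3-N7 is drawn as a double bond on the right. C3, N7, N5, C4 and C6 make up a five-membered ring in the product, fused to the six-membered ring along C6-C4. C6 now has four carbon neighbours, and C4 has gained a nitrogen neighbour in N5.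

The saddle point of this step and the minima on both sides were optimised at B3LYP-D3(BJ)/def2-SVP. Every other level in this discussion is a single point on those geometries. Two questions are open. How high does the saddle point stand above the separated molecules? And how far does that number differ from one level to another? The three single-point levels share one basis set and differ from one another in their functional, so they can be taken one functional after another.

A convention comes before any number: unless something else is named, an energy here is an electronic energy at B3LYP-D3(BJ)/def2-SVP in the gas phase and a barrier is counted from the separated molecules.

Begin with the shifts. For the first single-point level, from B3LYP-D3(BJ)/def2-SVP to M06-2X/def2-TZVP//B3LYP-D3(BJ)/def2-SVP the barrier, counted from the separated molecules, rises by 5.7 kcal/mol; both barriers are in electronic energy in the gas phase. The saddle point and the minima stay as they were for the second, and from B3LYP-D3(BJ)/def2-SVP to PBE0-D3(BJ)/def2-TZVP//B3LYP-D3(BJ)/def2-SVP the barrier, counted from the separated molecules, rises by 2.5 kcal/mol; both barriers are in electronic energy in the gas phase. For the third, from B3LYP-D3(BJ)/def2-SVP to ωB97M-V/def2-TZVP//B3LYP-D3(BJ)/def2-SVP the barrier, counted from the separated molecules, rises by 4.1 kcal/mol; both barriers are in electronic energy in the gas phase.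

Now the barriers themselves, in the same order and headed by the geometry's own level: the barrier in electronic energy above the separated molecules in the gas phase, always with the saddle point and the minima on both sides as optimised at B3LYP-D3(BJ)/def2-SVP, comes to 5.8 kcal/mol at B3LYP-D3(BJ)/def2-SVP, 11.5 kcal/mol at M06-2X/def2-TZVP, 8.3 kcal/mol at PBE0-D3(BJ)/def2-TZVP and 9.9 kcal/mol at ωB97M-V/def2-TZVP.

One further question concerns the two ends of the step: what separates the relaxed molecules of the left side from the product? The starting point is a -61.8 kcal/mol reaction energy between the separate, relaxed molecules of the two sides, in electronic energy at B3LYP-D3(BJ)/def2-SVP in the gas phase. The first single-point level yields a -63.7 kcal/mol reaction energy between the separate, relaxed molecules of the two sides, in electronic energy at M06-2X/def2-TZVP//B3LYP-D3(BJ)/def2-SVP in the gas phase. The second comes to a -65.7 kcal/mol reaction energy between the separate, relaxed molecules of the two sides, in electronic energy at PBE0-D3(BJ)/def2-TZVP//B3LYP-D3(BJ)/def2-SVP in the gas phase. The third closes the series with a -67.4 kcal/mol reaction energy between the separate, relaxed molecules of the two sides, in electronic energy at ωB97M-V/def2-TZVP//B3LYP-D3(BJ)/def2-SVP in the gas phase.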